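Look at what has to happen to these two molecules: `Clc1ccc([N:8]=[N+:2]=[N-:1])cc1.O=C1NC(=O)[CH:9]=[CH:7]1>>O=C1NC(=O)[C@@H:9]2[N:1]=[N:2][N:8](c3ccc(Cl)cc3)[C@H:7]12`. Which bonds must be made? Two bonds: N8-C7 and N1-C9. Which must be broken? In the drawing, none goes altogether: C7-C9 drops to a single bond, and N8-N2 drops to a single bond. Now read the atoms off the structures. N8 is the azide nitrogen that carries the para-chlorophenyl ring, N1 is the terminal nitrogen of the azide, and N2 stands between them. C7 and C9 are the two alkene carbons, and they belong to a five-membered ring that also holds two carbonyl groups and a ring nitrogen.

The step drawn here, read from left to right, is a 1,3-dipolar cycloaddition of an azide to an alkene.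

At the saddle point, the reacting atoms N8, N2, N1, C9 and C7 form a ring of five atoms. That saddle point and the minima on both sides were optimised at B3LYP-D3(BJ)/def2-SVP, and every other level you meet here is a single point on those geometries. What do you need to ask now? How high is the barrier at the geometry's own level? What do the other two levels give for this saddle point? And how far does each of them stand from the geometry's own level?

One convention before any number: unless something else is named, an energy here is an electronic energy at B3LYP-D3(BJ)/def2-SVP in the gas phase and a barrier is counted from the separated molecules. For this saddle point the calculation gives a barrier that comes to 9.7 kcal/mol in electronic energy above the separated molecules at B3LYP-D3(BJ)/def2-SVP in the gas phase. Next comes a barrier that comes to 17.1 kcal/mol in electronic energy above the separated molecules at B3LYP/6-31G(d)//B3LYP-D3(BJ)/def2-SVP in the gas phase. The remaining single point brings a barrier that comes to 15.4 kcal/mol in electronic energy above the separated molecules at ωB97X-D/6-311+G(d,p)//B3LYP-D3(BJ)/def2-SVP in the gas phase.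

What about the far end of the path, where the new ring is closed? Your starting figure is a reaction energy of -27.0 kcal/mol in electronic energy between the separate, relaxed molecules of the two sides at B3LYP-D3(BJ)/def2-SVP in the gas phase. Beside it stands a reaction energy of -20.5 kcal/mol in electronic energy between the separate, relaxed molecules of the two sides at B3LYP/6-31G(d)//B3LYP-D3(BJ)/def2-SVP in the gas phase. The remaining single point delivers a reaction energy of -29.2 kcal/mol in electronic energy between the separate, relaxed molecules of the two sides at ωB97X-D/6-311+G(d,p)//B3LYP-D3(BJ)/def2-SVP in the gas phase.

Back to the saddle point: how far does each single point stand from the geometry's own level? Take them in the same order. Set against B3LYP-D3(BJ)/def2-SVP, B3LYP/6-31G(d)//B3LYP-D3(BJ)/def2-SVP raises the barrier, counted from the separated molecules, by 7.4 kcal/mol; both barriers are in electronic energy in the gas phase. Then the other one: set against B3LYP-D3(BJ)/def2-SVP, ωB97X-D/6-311+G(d,p)//B3LYP-D3(BJ)/def2-SVP raises the barrier, counted from the separated molecules, by 5.7 kcal/mol; both barriers are in electronic energy in the gas phase.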